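In `C[C:9]#[N+:3][S-:1].C[C:6](c1cccnc1)=[CH2:8]>>C[C:9]1=[N:3][S:1][C@:6](C)(c2cccnc2)[CH2:8]1`, C9-C8 and S1-C6 have to be made, and no bond has to be broken outright.

The step drawn here, read from left to right, is a 1,3-dipolar cycloaddition of a nitrile sulfide to an alkene.

What is the first molecule? It is a chain of three atoms, C9, N3 and S1. A methyl group sits on C9, N3 carries the formal positive charge and S1 the formal negative charge. The two ends of the chain, C9 and S1, are the atoms that take the new bonds.

What is the second molecule? Its double bond joins C6 to C8. C6 bears a methyl group and a pyridine ring, attached through the ring carbon meta to the ring nitrogen. C8 is a methylene end with two hydrogens.

Which end meets which? S1 bonds to C6, the carbon with the two substituents, and C9 bonds to the methylene end C8.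

What do the old multiple bonds become? C9-N3, drawn triple in the first molecule, is drawn double in the product. C8-C6 drops to a single bond.

What does the product look like? It is a ring of five atoms, C9, N3, S1, C6 and C8, drawn with no formal charges. C6 now carries four different substituents and is drawn as one configuration.

A barrier is counted from the separated molecules; the barriers told here are electronic energies, all at B3LYP-D3(BJ)/def2-SVP; nothing was optimised in a solvent model: the gas-phase geometries are kept, and the energy in such a model is computed on them as they are.

From the gas phase to a conductor-like polarizable continuum model of acetonitrile this step's barrier goes from 3.7 kcal/mol to 6.3 kcal/mol; the shift with the change of medium is +2.6 kcal/mol.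

Across the 570 steps counted in this class, the median of the shifts is +2.6 kcal/mol, and +1.7 kcal/mol to +4.4 kcal/mol is the span of eight in ten; this step belongs to those counted and lies within that span.

With a further step of the class in view, the barrier in the conductor-like model of acetonitrile is estimated as the one in the gas phase plus 2.6 kcal/mol, the margin being 1.8 kcal/mol, the span's greatest distance from the median; the margin tells how well the one medium's barrier can stand in for the other's, nothing on the continuum model's accuracy; at 1.8 kcal/mol the margin is over half of the median's 2.6 kcal/mol: the rule says which way the barrier shifts rather than how far.

Put to this step, the rule gives 3.7 kcal/mol plus 2.6 kcal/mol, or 6.3 kcal/mol: to the tenth the barrier computed in the conductor-like model of acetonitrile; had nothing been added, 2.6 kcal/mol would lie between the two.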